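Exam question: by which paths can `C=C/C=C/Cl` add to `O=C/C=C/C(F)(F)F`, and how high is the barrier on each?

In the diene `Cl/[CH:2]=[CH:4]/[CH:8]=[CH2:1]` the chlorine stands on C2, which is double-bonded to C4; C4 is joined to C8, and C8 is double-bonded to the methylene end C1. In the dienophile `O=C/[CH:3]=[CH:5]/C(F)(F)F` the aldehyde group stands on C3 and the trifluoromethyl group on C5, and these two carbons are double-bonded to each other. Whichever way the molecules meet, two bonds form, and the reacting atoms make a ring of six atoms at the transition state, with the diene s-cis. On every path C8-C4 rises to a double bond, and C1-C8, C4-C2 and C5-C3 each drops to a single bond in the same step.

The fork lies in which atoms meet. On the ortho paths C1-C5 forms and C2-C3 forms. On the meta paths C1-C3 forms and C2-C5 forms. The full labelled change on the endo ortho path is `Cl/[CH:2]=[CH:4]/[CH:8]=[CH2:1].O=C/[CH:3]=[CH:5]/C(F)(F)F>>O=C[C@@H:3]1[C@H:2](Cl)[CH:4]=[CH:8][CH2:1][C@H:5]1C(F)(F)F`. Each pairing comes as endo and as exo, which gives four products: `O=C[C@@H]1[C@H](Cl)C=CC[C@H]1C(F)(F)F` on the endo ortho path, `O=C[C@H]1CC=C[C@H](Cl)[C@@H]1C(F)(F)F` on the exo meta path, `O=C[C@H]1[C@H](Cl)C=CC[C@@H]1C(F)(F)F` on the exo ortho path and `O=C[C@H]1CC=C[C@@H](Cl)[C@@H]1C(F)(F)F` on the endo meta path.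

From the structures alone, the forecaster reasoned that the chlorine would act as a weak pi donor and would make C1 the most nucleophilic diene carbon. It reasoned that the aldehyde and the trifluoromethyl group would deplete C5, and that C5 would be the most electrophilic dienophile carbon. The forecaster expected that pairing C1 with C5 would give the better orbital overlap. The meta pairing would mismatch the polarization, and it would also bring the chlorine on C2 into direct contact with the trifluoromethyl group on C5. The forecaster thought that the endo approach would let the carbonyl pi system interact with the developing diene orbitals. The exo approach would lose that interaction and would put the trifluoromethyl group on the inside. The forecaster judged that regiochemistry would outweigh the endo-exo difference. The forecaster expected that the barriers would rise in the order endo ortho, exo ortho, endo meta, exo meta.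

Energies are given in electronic energy at ωB97M-V/def2-TZVP//B3LYP-D3(BJ)/def2-SVP in the gas phase, unless something else is named, and a barrier is counted from the separated molecules. The blind forecast that the barriers would rise in the order the endo ortho path, the exo ortho path, the endo meta path and the exo meta path holds as far as the calculation tells them apart: in rising order of the barrier in electronic energy above the separated molecules at ωB97M-V/def2-TZVP//B3LYP-D3(BJ)/def2-SVP in the gas phase: the endo ortho path, 13.3 kcal/mol, and the exo ortho path, 14.0 kcal/mol, about the same; the endo meta path, 16.3 kcal/mol, and the exo meta path, 16.8 kcal/mol, about the same.

Within the ortho pair, the barrier in electronic energy above the separated molecules at ωB97M-V/def2-TZVP//B3LYP-D3(BJ)/def2-SVP in the gas phase of the exo ortho path and that of the endo ortho path lie 0.7 kcal/mol apart, which counts as about the same. The endo ortho path and the exo ortho path lie too close to name a winner. Turning to the endo meta path, the barrier in electronic energy above the separated molecules at ωB97M-V/def2-TZVP//B3LYP-D3(BJ)/def2-SVP in the gas phase of the endo meta path lies 3.0 kcal/mol above that of the endo ortho path. For the remaining path, the barrier in electronic energy above the separated molecules at ωB97M-V/def2-TZVP//B3LYP-D3(BJ)/def2-SVP in the gas phase of the exo meta path lies 3.5 kcal/mol above that of the endo ortho path.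

How far have the forming bonds come at each transition state? Charges are IAO charges and bond orders are Wiberg bond orders in the IAO basis, at B3LYP-D3(BJ)/def2-SVP. The two forming bonds have made 32% of their change in bond order on average at the transition state of the endo ortho path, and the two forming bonds have made 33% of their change in bond order on average at the transition state of the exo ortho path. For the meta pair, the two forming bonds have made 33% of their change in bond order on average at the transition state of the endo meta path, and the two forming bonds have made 36% of their change in bond order on average at the transition state of the exo meta path. The transition state is early in all four paths.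

The two forming bonds of a path can also be set against each other. In the ortho pair, C1-C5 is further along than C2-C3 at the transition state of the endo ortho path, and at the transition state of the exo ortho path, C2-C3 is less advanced than C1-C5. Across all four paths, in rising order of the synchronicity at the transition state: the endo ortho path, 0.64, and the exo ortho path, 0.67, about the same; the exo meta path, 0.84, and the endo meta path, 0.88, about the same.

A second set of barriers is on hand. The calculation also has a 5.2 kcal/mol barrier in electronic energy above the separated molecules at B3LYP-D3(BJ)/def2-SVP in the gas phase on the endo ortho path. Next comes a 5.7 kcal/mol barrier in electronic energy above the separated molecules at B3LYP-D3(BJ)/def2-SVP in the gas phase on the exo ortho path. Then comes an 8.5 kcal/mol barrier in electronic energy above the separated molecules at B3LYP-D3(BJ)/def2-SVP in the gas phase on the endo meta path. Beside these stands a 9.0 kcal/mol barrier in electronic energy above the separated molecules at B3LYP-D3(BJ)/def2-SVP in the gas phase on the exo meta path.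

Now the reaction energies. In rising order of the reaction energy in electronic energy between the separate, relaxed molecules of the two sides at ωB97M-V/def2-TZVP//B3LYP-D3(BJ)/def2-SVP in the gas phase: the endo ortho path, -48.2 kcal/mol, and the exo ortho path, -48.0 kcal/mol, about the same; the exo meta path, -46.6 kcal/mol, and the endo meta path, -46.3 kcal/mol, about the same.

Does the reaction energy go along with the barrier here?

Among the four paths, in every pair that differs in both, the lower barrier in electronic energy above the separated molecules at ωB97M-V/def2-TZVP//B3LYP-D3(BJ)/def2-SVP in the gas phase goes with the lower reaction energy between the separate, relaxed molecules of the two sides.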